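What can this step teach me, and what margin do I keep on a further one of its class?

Begin with the groups on and next to the reacting atoms, which you can read from the step as drawn: `CCC(=O)[N-:8][N+:4](C)=[CH2:5].c1csc([C:3]#[CH:2])c1>>CCC(=O)[N:8]1[N:4](C)[CH2:5][CH:2]=[C:3]1c1cccs1`.

The step drawn here, read from left to right, is a 1,3-dipolar cycloaddition of an azomethine imine to an alkyne.

On the left, the azomethine imine has the chain N8, N4, C5 at its reacting end. N8 carries the formal negative charge and, through the carbonyl carbon, a propanoyl group. N4 carries the formal positive charge and a methyl group, and a double bond joins it to C5, a methylene end with two hydrogens. In the alkyne, C2 is the terminal carbon, with one hydrogen, and C3 is the inner carbon, which stands on the thiophene ring at the ring carbon next to sulfur.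

On the right stands one molecule, with a five-membered ring that holds two neighbouring nitrogens and one carbon-carbon double bond. Two new bonds close it: C5-C2 forms between the methylene end and the terminal alkyne carbon, and N8-C3 forms between the nitrogen with the propanoyl group and the carbon that bears the thiophene ring. C5-N4 drops to a single bond. C2-C3, a triple bond on the left, is the double bond of the new ring. The formal charges on N8 and N4 are gone. No pair of atoms bonded on the left is parted on the right.

Reaction energies are differences between the separate, relaxed molecules of the two sides; one set of geometries, optimised at B3LYP-D3(BJ)/def2-SVP, serves both levels; the comparison is of electronic energies in the gas phase.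

This step's reaction energy is -52.8 kcal/mol at B3LYP/def2-SVP and -62.2 kcal/mol at B3LYP-D3(BJ)/def2-SVP, a shift of -9.4 kcal/mol.

Among the 137 steps counted for this class, the same change of level shifts the reaction energy by -7.9 kcal/mol in the median, by -9.4 kcal/mol to -6.8 kcal/mol in eight of ten; this step is among those counted and lies at the lower end of that span.

With a further step of this class in hand, the estimate of the reaction energy at B3LYP-D3(BJ)/def2-SVP is the value at B3LYP/def2-SVP less 7.9 kcal/mol, with a margin of 1.5 kcal/mol (how far that span reaches from its median); such a margin covers the move from one level to the other and says nothing of the error left at the second.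

On this step: -52.8 kcal/mol less 7.9 kcal/mol gives -60.7 kcal/mol, where B3LYP-D3(BJ)/def2-SVP gives -62.2 kcal/mol, a gap of 1.5 kcal/mol, inside the margin.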